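What happens at the labelled atoms of the step `C[n:1]1[n:6][n:9][c:5](-c2ccc(-c3cccnc3)o2)[n:3]1>>C[N-:1][N+:3]#[C:5]c1ccc(-c2cccnc2)o1.[N:6]#[N:9]`, and what margin does a further step of its class call for? C5-N9 and N1-N6 have to break, and no pair of atoms that stands apart in the reactant is bonded on the product side. The step drawn here, read from left to right, is a loss of dinitrogen from a 2-substituted tetrazole to a nitrile imine. The reactant is one neutral molecule built from three linked rings. Its ring of five atoms holds four nitrogens and one carbon. Within that ring, N1 is bonded to N6 and N3, N6 to N9, and C5 to both N9 and N3. N1 carries the methyl group, and C5 carries a furan ring through one of the two furan carbons bonded to oxygen. The other such furan carbon bears a pyridine ring, whose point of attachment is separated from the pyridine nitrogen by one carbon. In the reactant, C5 and N1 each have three neighbours. The bonds to break are the two that tie N6 and N9 to the rest of the ring, and that pair departs as a molecule of its own: dinitrogen, with N6-N9 drawn as a triple bond. The other product is an open chain of C5, N3 and N1. C5-N3 is drawn there as a triple bond and N3-N1 as a single bond. N3 carries a formal positive charge and N1 a formal negative charge, and this molecule is neutral overall. C5 now has two neighbours, N3 and the furan carbon; N1 has two, N3 and the methyl carbon. The geometries come from B3LYP-D3(BJ)/def2-SVP and stay the same at both levels; the energies are electronic, in the gas phase; each reaction energy is taken between the separate, relaxed molecules of the two sides. The reaction energy of this step is 24.3 kcal/mol at B3LYP-D3(BJ)/def2-SVP, 17.2 kcal/mol at B3LYP-D3(BJ)/def2-TZVP; that is a shift of -7.1 kcal/mol. In this class, with 274 steps counted, the same change of level shifts the reaction energy by -7.1 kcal/mol in the median, by -7.6 kcal/mol to -6.4 kcal/mol in eight of ten; this step, one of those counted, lies inside that span. On a further step of the class, the estimate of the reaction energy at B3LYP-D3(BJ)/def2-TZVP is the value at B3LYP-D3(BJ)/def2-SVP less 7.1 kcal/mol, usually to within 0.7 kcal/mol, that span's farthest reach from its median; it is the shift's spread that the margin measures: how near either level comes to the true value is another matter. Worked on this step, 24.3 kcal/mol less 7.1 kcal/mol makes 17.2 kcal/mol: the value at B3LYP-D3(BJ)/def2-TZVP, to the tenth.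

How often such an estimate holds was counted on some computed cases of the class; for further cases it may hold less often.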